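Which bonds have to be made and broken in `CC(C)(C)[C:6]([C-:4](C#N)[N+:5](C)=[CH2:1])=[O:9]>>CC(C)(C)[C:6]1=[C:4](C#N)[N:5](C)[CH2:1][O:9]1`?

The step drawn here, read from left to right, is a ring closure of an acyl azomethine ylide to a 4-oxazoline.

C1-O9 forms, and it is the one new bond between atoms unbonded in the reactant. Among atoms already joined, N5-C1 drops to a single bond, C6-O9 drops to a single bond, and C4-C6 rises to a double bond.

What sits at the reacting atoms in the reactant? C1 is a methylene end, double-bonded to N5. N5 bears a methyl group and the formal positive charge. C4, joined to N5, bears the formal negative charge and a cyano group. C6, joined to C4, is a carbonyl carbon with a tert-butyl group, and O9 is its oxygen.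

What is new in the product? A five-membered ring of C1, N5, C4, C6 and O9 has closed. C1 now bears O9 beside N5 and its two hydrogens, and the drawing shows no formal charge.

On geometries from B3LYP-D3(BJ)/def2-SVP throughout: electronic energies in the gas phase, with barriers from the reactant at its lowest located minimum. 9.3 kcal/mol at M06-2X/def2-TZVP, 6.4 kcal/mol at ωB97M-V/def2-TZVP: this step's barrier moves by -2.9 kcal/mol between the two. The median move among 55 steps of its class computed alike is -2.7 kcal/mol; the middle eight tenths reach from -2.9 kcal/mol to -2.1 kcal/mol: this step lies at the lower edge of that span. Take the barrier at M06-2X/def2-TZVP of a next step computed alike and add the median of its class; the barrier at ωB97M-V/def2-TZVP should lie within 0.6 kcal/mol of that: it held in eight of ten or more of these steps. With nothing added this step's barriers at M06-2X/def2-TZVP and at ωB97M-V/def2-TZVP lie 2.9 kcal/mol apart; the sum with the median, 6.6 kcal/mol, is 0.2 kcal/mol off, within the allowance. This step belongs to the 55 steps counted.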